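`CO[C:9]1=[CH:6][CH:7]=[CH:2]C1.N#C[C:4]#[CH:3]>>CO[C@@:9]12C[C@@H:2]([CH:7]=[CH:6]1)[C:4](C#N)=[CH:3]2`

`C[C:9]1=[CH:6][CH:7]=[CH:2]C1.N#C[C:4]#[CH:3]>>C[C@:9]12C[C@H:2]([CH:7]=[CH:6]1)[C:4](C#N)=[CH:3]2`

Read from left to right, both reactions drawn here are of one class: each is a Diels-Alder reaction with an alkyne as the dienophile.

What stays the same in the methoxy member and the methyl member is the alkyne and the carbon skeleton of the diene. The alkyne has a hydrogen on C3 and the cyano group on C4, with the triple bond between them. The diene is a cyclopentadiene: a five-membered carbon ring with double bonds at C9-C6 and C7-C2, a single bond at C6-C7, and a methylene carbon linking C2 back to C9. In each reaction two bonds form, C9-C3 and C2-C4, and no bond breaks as drawn. C9-C6 and C7-C2 each drop to a single bond, C6-C7 rises to a double bond, and C3-C4 goes from triple to double. The one group that is changed sits on C9: the methoxy member has a methoxy group there, joined through its oxygen, and the methyl member has a methyl group. C9 gains a bond, so the changed group stands directly on a reacting atom. Each product is bicyclic, with C9 and C2 as bridgehead atoms. Three bridges link them: the methylene carbon, C6-C7, and C3-C4 with the cyano group on C4.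

Electronic energy and the level B3LYP-D3(BJ)/def2-SVP apply to every barrier here; either member's barrier starts from the separated molecules; which barrier is the lower is said only for gaps over 1.0 kcal/mol; each structure is the one optimised in the gas phase, with the solvent model added by a single-point calculation.

The methoxy member's barrier stands at 11.2 kcal/mol and the methyl member's at 10.2 kcal/mol in the gas phase: 1.0 kcal/mol apart, and so too close to call.

In a conductor-like polarizable continuum model of acetonitrile one finds a barrier of 10.5 kcal/mol for the methoxy member and of 9.4 kcal/mol for the methyl member: the two lie 1.1 kcal/mol apart, and the methyl member has the lower barrier.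

Between the gas phase and the conductor-like model of acetonitrile the two barriers move by -0.7 kcal/mol (the methoxy member) and -0.8 kcal/mol (the methyl member); with its sign, as the methyl member's barrier less the methoxy member's, the gap reads -1.0 kcal/mol and then -1.1 kcal/mol: a move of 0.1 kcal/mol.

Among 61 counted pairs that 81 reactions of the class form, a gap moves by 0.5 kcal/mol in the median where a barrier moves by 1.3 kcal/mol (sizes alone), and by 0.9 kcal/mol or less in eight pairs of ten; among the 39 pairs with a called gap in the gas phase the order is the same in the conductor-like model of acetonitrile for 37, the other way round for none and too close to call for 2; this pair is among those counted.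

Where a further pair of the class comes in, the gap in the conductor-like model of acetonitrile is usually found within 0.9 kcal/mol of the gap in the gas phase; against a gap's 0.5 kcal/mol, a barrier's own median move is 1.3 kcal/mol: twice as much or more; these numbers are on the change of medium alone, not on how true the continuum model is.

Here the gap moves by 0.1 kcal/mol, which is within the allowance of 0.9 kcal/mol; the order of the two is too close to call in the gas phase and called in the conductor-like model of acetonitrile, with the methyl member the lower.

How often such an estimate holds was counted on some computed cases of the class; for further cases it may hold less often.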